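Given `[O-][N+]1=CCCC1` and `C#CCOCC`, which of the two possible orientations of their ring closure has the lower barrier?

Start with the drawn structures. In `C1C[N+:8]([O-:9])=[CH:3]C1` a five-membered ring contains N8 and C3, joined by a double bond. N8 carries a formal positive charge, and O9, bound to N8 outside the ring, carries a formal negative charge. C3 bears one hydrogen and a ring methylene group, and O9 bears nothing else. In `CCOC[C:5]#[CH:4]` the triple bond has two different ends: C4 is the terminal carbon with its one hydrogen, while C5 carries a methylene group bound to an ethoxy oxygen. The ends of the O9-N8-C3 unit can therefore meet the ends of the triple bond in two ways.

The substituted carbon at oxygen path is drawn as `C1C[N+:8]([O-:9])=[CH:3]C1.CCOC[C:5]#[CH:4]>>CCOC[C:5]1=[CH:4][C@H:3]2CCC[N:8]2[O:9]1`. Here two bonds form: C3-C4 and O9-C5. The side chain on C5 ends up on the ring carbon bound to O9.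

The substituted carbon at carbon path is drawn as `C1C[N+:8]([O-:9])=[CH:3]C1.CCOC[C:5]#[CH:4]>>CCOC[C:5]1=[CH:4][O:9][N:8]2CCC[C@H:3]21`. Here the two new bonds are C3-C5 and O9-C4. The side chain on C5 ends up on the ring carbon bound to C3.

Each product has a new five-membered ring made of C3, C4, C5, O9 and N8, fused to the old ring along C3-N8. On both paths C3-N8 drops to a single bond and C4-C5 drops to a double bond.

From the structures the forecaster expected the main orbital interaction to run from the filled orbital of the dipole, with its largest lobe mistakenly placed on C3 (in a nitrone it is on the oxygen), to the empty orbital of the alkyne, with its largest lobe on C4. From that mistaken premise, the forecaster reasoned that matching these lobes would pair C3 with C4 and O9 with C5. The forecaster judged that the ether oxygen would do little electronically and that the side chain would mainly take up room at C5. The forecaster thought that this group would sit more easily beside the small O9 than beside C3 with its ring. In the forecaster's view, both arguments should push the same way. The forecaster expected that the substituted carbon at oxygen path would have the lower barrier.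

Now the barriers. Unless something else is named, barriers are counted from the separated molecules and given in electronic energy, in the gas phase, at ωB97M-V/def2-TZVP//B3LYP-D3(BJ)/def2-SVP. The blind forecast that the substituted carbon at oxygen path would have the lower barrier does not hold: the barrier in electronic energy above the separated molecules at ωB97M-V/def2-TZVP//B3LYP-D3(BJ)/def2-SVP in the gas phase on the substituted carbon at oxygen path, 12.1 kcal/mol, and that on the substituted carbon at carbon path, 12.8 kcal/mol, are about the same.

The next question is what each saddle point looks like. At each one the reacting atoms form a ring of five atoms. By bond order is meant the Wiberg bond order in the IAO basis, at B3LYP-D3(BJ)/def2-SVP.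

The substituted carbon at oxygen path shows lengths of 2.14 Å for C3-C4 and 2.15 Å for O9-C5 at the transition state of the substituted carbon at oxygen path. In terms of bond order, C3-C4 stands at 36% of its change in bond order, and O9-C5 stands at 27% of its change in bond order.

Turning to the other orientation, the optimised structure has lengths of 2.22 Å for C3-C5 and 2.05 Å for O9-C4 at the transition state of the substituted carbon at carbon path. Here C3-C5 stands at 33% of its change in bond order, and O9-C4 stands at 31% of its change in bond order. C3-C5 and O9-C4 are about equally far along at the transition state of the substituted carbon at carbon path.

For the place of the saddle point along each path, the transition state is early in both paths.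

Setting the two paths side by side, the barrier in electronic energy above the separated molecules at ωB97M-V/def2-TZVP//B3LYP-D3(BJ)/def2-SVP in the gas phase of the substituted carbon at carbon path and that of the substituted carbon at oxygen path lie 0.7 kcal/mol apart, which counts as about the same. The substituted carbon at oxygen path and the substituted carbon at carbon path lie too close to name a winner.

Next come the two products: the reaction energy in electronic energy between the separate, relaxed molecules of the two sides at ωB97M-V/def2-TZVP//B3LYP-D3(BJ)/def2-SVP in the gas phase on the substituted carbon at oxygen path, -50.9 kcal/mol, and that on the substituted carbon at carbon path, -51.5 kcal/mol, are about the same.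

A second comparison of the two barriers uses the method that supplied the geometries: the barrier in electronic energy above the separated molecules at B3LYP-D3(BJ)/def2-SVP in the gas phase on the substituted carbon at oxygen path, 7.1 kcal/mol, and that on the substituted carbon at carbon path, 7.1 kcal/mol, are about the same.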